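We write the step up on the board: `c12[C@@H:6](N3CCCCC3=O)[C@H:8]([O:5][C:4](=[O:7])C)C(C)(Oc2cccc1C(F)(F)F)C>>[OH:7][C:4](C)=[O:5].O1C(C)([CH:8]=[C:6](c2c(cccc12)C(F)(F)F)N1CCCCC1=O)C`.

The forecaster pictured the acetate and the lactam nitrogen lying trans on the ring. It reasoned that H6 would then share a face with the acetate and that the ring would need only a modest twist. The forecaster expected the transition state to carry some carbocation character at C8 and an acetate-like leaving group. It thought the ring oxygen on the neighbouring quaternary carbon would give that positive charge little help. Against this, the forecaster judged H6 to be benzylic and somewhat acidic because of the electron-poor aryl ring with its trifluoromethyl group. It expected the new alkene to be conjugated with the arene and enamide-like, and it reasoned that this should lower the barrier. The forecaster assumed a small entropy cost for a unimolecular step in a constrained ring. The forecaster concluded with a single guess for the free energy barrier. For the geometry, the forecaster expected O5-C8 to be stretched at the transition state. It reasoned that an acidic proton and a poorly stabilised cation should put proton transfer at an advanced stage, and it guessed a value for O7-H6 on that footing.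

Now let us read the drawing itself. In the reactant, C6 bears H6, the lactam nitrogen and the aryl ring, and C8 bears O5 of the acetate. As drawn, O5-C8 and C6-H6 break and O7-H6 forms, while C4-O7 drops to a single bond, and C4-O5 and C8-C6 each rise to a double bond.

This is a loss of acetic acid from an acetate.

The source of the energies and geometries is a neural network potential named OrbMol v2. The potential aims to copy ωB97M-V with def2-TZVPD. A small network taught on like steps at the potential's target DFT level adjusted the electronic energies and left the geometries unchanged.

The measure is gas-phase free energy (298 K, 1 atm, Grimme's treatment of low modes), from the starting minimum.

How high is the climb? The reactant faces an activation barrier of 39.7 kcal/mol. The blind forecast of 40.0 kcal/mol for the barrier was 0.3 kcal/mol too high. Between the two sides of the step we have a 1.8 kcal/mol reaction energy between the minima at either end, where the products remain together as one complex. The path was traced from a single initial conformer.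

What do the bonds look like at the saddle point? Bond orders are Wiberg values, from GFN2-xTB. Around the acetate carbon we find a bond order of 1.39 for C4-O7 in the transition structure and a bond order of 1.49 for C4-O5, and the two ring carbons show a bond order of 1.32 for C8-C6. For the three bonds that form or break, we read a bond order of 0.46 for O7-H6, a bond order of 0.35 for O5-C8 and a bond order of 0.35 for C6-H6.

Now we turn to the distances. On the carbon that gives up H6 we have C6-H6 at 1.09 Å at the path's start and C6-H6 measuring 1.41 Å in the transition state. The departing oxygen gives us O5-C8 measuring 1.44 Å at the path's reactant end and O5-C8 measuring 1.94 Å at the saddle point. The guess of 2.15 Å for O5-C8 was 0.21 Å too long. At the receiving oxygen, the acid in the product has O7-H6 at 0.98 Å at the product end of the path and the saddle point has O7-H6 measuring 1.22 Å at the saddle. The guess of 1.25 Å for O7-H6 turned out 0.03 Å too long. The correction enters the electronic energy only, and the thermal terms are the potential's own.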